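`CC1C[C:3](C)(O)[C:1]1=O.[OH2:5]`

The forecaster thought at once of the four-membered arrangement that O5, C1, C3 and H5 would have to adopt. It reasoned that such a small ring of reacting atoms would force badly bent angles on the hydrogen transfer and on the carbon-carbon cleavage.

What do the structures themselves say? The reactants are the cyclic ketone `CC1CC(C)(O)C1=O` and one molecule of `O`, and the labelled reaction is `CC1C[C:3](C)(O)[C:1]1=O.[OH2:5]>>CC(C[CH:3](C)O)[C:1](=O)[OH:5]`. C1 is the carbonyl carbon of a ring of four carbon atoms. C3, its neighbour in that ring, bears a methyl group and a hydroxyl group. Four bonds change. C1-O5 forms and C3-H5 forms. O5-H5 breaks and C3-C1 breaks. The ring is thereby opened, and the product is the single open-chain acid `CC(O)CC(C)C(=O)O`.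

How high would the barrier be? The forecaster reasoned that the bent four-centre arrangement should make it large. It expected the opening of the ring to help the product, but it thought that this gain would do little for the saddle point. The forecaster argued that the carbon-carbon bond would have to be largely broken before the new bond from carbon to hydrogen could compensate. C3 was thought to take on carbanion-like character. In the forecaster's view the hydroxyl group would give only slight help there, and the methyl group would slightly oppose the negative charge.

Where would the hydrogen stand? The forecaster pictured H5 about equally shared in its transfer. It expected a stretched bond to oxygen and a long new bond to carbon, since it thought that oxygen would hold the hydrogen more tightly than carbon. With the ring bond expected to be stretched and the new carbon-oxygen bond expected to be partly made, the forecaster judged that the transition state should be central.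

What does the geometry look like? The calculation gives lengths of 1.48 Å for C3-H5 and 1.88 Å for C1-O5 and 1.25 Å for O5-H5 and 2.05 Å for C3-C1 at the transition state.

How far has each bond changed there? A word on the quantities: the charges are IAO charges and the bond orders are of Wiberg's kind, in the IAO basis, at B3LYP-D3(BJ)/def2-SVP on the data set's geometries. On the two breaking bonds: C3-C1 has made 64% of its change in bond order at the transition state, and O5-H5 has made 57% of its change in bond order. On the two forming bonds: C1-O5 has made 38% of its change in bond order, and C3-H5 has made 34% of its change in bond order. Over the whole set, the four forming and breaking bonds have made 48% of their change in bond order on average. At C3 the calculation gives C3 with a charge of 0.07 e. That charge is slightly positive, so by this measure the guess of a negative charge on C3 does not hold.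

How high is the saddle point? On the energies: what follows is electronic energy at B3LYP-D3/TZVP in the gas phase wherever nothing else is named, with each barrier counted from the separate reactants, each as the data set optimised it on its own. The energies are the RGD1 data set's own, at B3LYP-D3/TZVP; the set assigned the saddle point to this reaction with a trained classifier and reports no path followed from it at a DFT level; bond orders and charges are ours, at B3LYP-D3(BJ)/def2-SVP on the data set's geometries. The calculation gives a barrier of 52.5 kcal/mol in electronic energy at B3LYP-D3/TZVP in the gas phase (above the separate reactants, each as the data set optimised it on its own). For the step as a whole it gives a reaction energy of -38.4 kcal/mol in electronic energy at B3LYP-D3/TZVP in the gas phase (between the molecules of the two sides, each as the data set optimised it on its own). For the way back it gives a 90.9 kcal/mol reverse barrier in electronic energy at B3LYP-D3/TZVP in the gas phase (above the product as the data set optimised it on its own).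

What became of the forecast? On the barrier: the blind forecast of 62.0 kcal/mol for the barrier in electronic energy at B3LYP-D3/TZVP in the gas phase (above the separate reactants, each as the data set optimised it on its own) was 9.5 kcal/mol too high. On the position of the transition state: the blind forecast that the transition state would be central holds: the transition state is central. On the new bond to carbon: the blind forecast of 1.48 Å for C3-H5 at the transition state was exactly right, which counts as a hit. On the bond in the water molecule: the forecast of 1.24 Å for O5-H5 was 0.01 Å too short, which counts as a hit.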